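`CC(=O)O[C:1]1=[C:3](C)[CH2:4][N:2]=[N:6][CH2:7]1`

Two bonds have to break in every member of this series, C4-N2 and C7-N6. N6-N2 rises to a triple bond, C4-C3 and C1-C7 rise to double bonds, and C3-C1 drops to a single bond. The reactant as drawn is a six-membered ring in which two nitrogens are bonded to each other, and the products are a diene and dinitrogen. For the acetoxy member, `CC(=O)OC1=C(C)CN=NC1`, the step is written `CC(=O)O[C:1]1=[C:3](C)[CH2:4][N:2]=[N:6][CH2:7]1>>CC(=O)O[C:1]([C:3](C)=[CH2:4])=[CH2:7].[N:2]#[N:6]`.

What differs from member to member is the group on C1. C3 bears a methyl group throughout. C1 is a direct neighbour of C7, while C3 lies between C1 and C4. By the atom bound to C1, the members fall into three groups: an oxygen in the acetoxy member, a nitrogen in the acetyl(methyl)amino member, and a carbon in the other six. Of those six, the ethoxycarbonyl member carries a carbonyl carbon on C1, whereas methyl, methoxymethyl, acetoxymethyl, dimethoxymethyl and (methoxycarbonyl)methyl carry a saturated carbon. How high is the barrier across these groups, and what else changes from member to member?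

What follows is electronic energy at ωB97M-V/def2-TZVP on geometries from B3LYP-D3(BJ)/def2-SVP in the gas phase wherever nothing else is named, with each barrier counted from the reactant at its lowest located minimum. Setting the group bound through oxygen beside one bound through a saturated carbon, the barrier in electronic energy above the reactant at its lowest located minimum at ωB97M-V/def2-TZVP//B3LYP-D3(BJ)/def2-SVP in the gas phase for the acetoxy member, 14.8 kcal/mol, and that for the methoxymethyl member, 14.8 kcal/mol, are about the same. The group bound through nitrogen goes beside the methyl group: the barrier in electronic energy above the reactant at its lowest located minimum at ωB97M-V/def2-TZVP//B3LYP-D3(BJ)/def2-SVP in the gas phase for the acetyl(methyl)amino member, 14.3 kcal/mol, and that for the methyl member, 15.0 kcal/mol, are about the same. The carbonyl carbon on C1 stands against the dimethoxymethyl group, where the barrier in electronic energy above the reactant at its lowest located minimum at ωB97M-V/def2-TZVP//B3LYP-D3(BJ)/def2-SVP in the gas phase for the ethoxycarbonyl member, 14.2 kcal/mol, is lower than that for the dimethoxymethyl member, 15.8 kcal/mol. Two members remain, and the calculation arrives at a barrier for the acetoxymethyl member of 14.8 kcal/mol in electronic energy above the reactant at its lowest located minimum at ωB97M-V/def2-TZVP//B3LYP-D3(BJ)/def2-SVP in the gas phase. Then comes a barrier for the (methoxycarbonyl)methyl member of 15.3 kcal/mol in electronic energy above the reactant at its lowest located minimum at ωB97M-V/def2-TZVP//B3LYP-D3(BJ)/def2-SVP in the gas phase. The eight members span a range of 1.6 kcal/mol between the lowest and the highest value of the barrier in electronic energy above the reactant at its lowest located minimum at ωB97M-V/def2-TZVP//B3LYP-D3(BJ)/def2-SVP in the gas phase in the series.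

Now the reaction energy, taken for two of the pairs just set side by side. The first pair begins with a reaction energy of -31.8 kcal/mol in electronic energy between the separate, relaxed molecules of the two sides at ωB97M-V/def2-TZVP//B3LYP-D3(BJ)/def2-SVP in the gas phase for the ethoxycarbonyl member. Beside it stands a reaction energy of -33.3 kcal/mol in electronic energy between the separate, relaxed molecules of the two sides at ωB97M-V/def2-TZVP//B3LYP-D3(BJ)/def2-SVP in the gas phase for the dimethoxymethyl member. The second pair brings a reaction energy of -35.8 kcal/mol in electronic energy between the separate, relaxed molecules of the two sides at ωB97M-V/def2-TZVP//B3LYP-D3(BJ)/def2-SVP in the gas phase for the acetyl(methyl)amino member. Next to that comes a reaction energy of -36.0 kcal/mol in electronic energy between the separate, relaxed molecules of the two sides at ωB97M-V/def2-TZVP//B3LYP-D3(BJ)/def2-SVP in the gas phase for the methyl member.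

By bond order is meant the Wiberg bond order in the IAO basis, by charge the IAO charge, at B3LYP-D3(BJ)/def2-SVP. How far have the two breaking bonds come at the transition state, given that the group stands on a direct neighbour of C7? Take the carbonyl carbon on C1: C4-N2 has made 46% of its change in bond order at the transition state of the ethoxycarbonyl member, and C7-N6 has made 33% of its change in bond order. With an ester oxygen one carbon away from C1, C4-N2 has made 41% of its change in bond order at the transition state of the acetoxymethyl member, and C7-N6 has made 36% of its change in bond order. Elsewhere, at the transition state of the acetoxy member, C4-N2 and C7-N6 are about equally far along, and C7-N6 and C4-N2 are about equally far along at the transition state of the acetyl(methyl)amino member. Among the saturated carbons, at the transition state of the methyl member, C4-N2 and C7-N6 are about equally far along, and C7-N6 and C4-N2 are about equally far along at the transition state of the dimethoxymethyl member. Where does the saddle point lie on the path? In the calculation, the transition state of the acetyl(methyl)amino member is central, and the transition state of the ethoxycarbonyl member is early.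

What do the two carbons that lose nitrogen carry at that point? The optimised structures give a charge of -0.24 e on C4 at the transition state of the ethoxycarbonyl member and a charge of -0.19 e on C7. Beside these stand a charge of -0.22 e on C4 at the transition state of the dimethoxymethyl member and a charge of -0.22 e on C7.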